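Let us start with the bonds that have to be made and broken, and you can read them off the named atoms of this reaction: `COC(OC)[S@@+:4]([CH2-:3])[C:5](C)(C)[CH3:2]>>COC(OC)[S:4][CH3:3].C[C:5](C)=[CH2:2]`. The step drawn here, read from left to right, is an alpha',beta elimination of a free sulfonium ylide over five centres, the ylide carbon taking the beta hydrogen, giving an alkene and a sulfide. Which bond is new on the right? There is one: H2-C3 forms. And which are gone? There are two: H2-C2 breaks and C5-S4 breaks. The C2-C5 bond, drawn single on the left, rises to a double bond.

Now look at the molecules, starting on the left. You have one molecule there, a sulfonium ylide, with a formal plus charge on S4 and a formal minus charge on C3, a carbon that bears two hydrogens. S4 also carries a dimethoxymethyl group and a tert-butyl group. C5 is the central carbon of that tert-butyl group, and C2 is one of its three methyl carbons, the one that bears H2. S4 is drawn as a stereocentre.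

What do you have on the right? There are two neutral molecules. One is the sulfide, dimethoxymethyl methyl sulfide, with C3 as its methyl carbon and H2 as that carbon's third hydrogen. The other is the alkene, isobutene, with C2 as its methylene end and C5 as the alkene carbon that bears two methyl groups. S4 is no longer drawn as a stereocentre, and it has no formal charge.

The class is one in which one molecule becomes two; the geometries, the harmonic frequencies and the energies all come from one level, B3LYP-D3(BJ)/def2-SVP in the gas phase; the two reaction energies told here are taken between the separate, relaxed molecules of the two sides, as the product side's energy less the reactant side's; 298.15 K, every species an ideal gas at 1 atm. For this step the calculation gives a reaction energy of -32.8 kcal/mol in electronic energy and of -47.0 kcal/mol in free energy: its correction is -14.2 kcal/mol. The entropy term alone comes to -13.3 kcal/mol: two molecules move and turn freely where one did, and what was vibration is now free motion; zero-point energy and thermal enthalpy make up the other -0.9 kcal/mol of the correction. For the 8,144 computed steps of whatever class in which one molecule becomes two, the largest with 24 non-hydrogen atoms, the median correction is -15.1 kcal/mol, four in five from -17.1 kcal/mol to -13.3 kcal/mol; a step of an unknown class can go by this: take 15.1 kcal/mol off its electronic reaction energy, give or take 2.0 kcal/mol. That margin comes from the steps counted, most of which lose a small molecule, and does not hold for every class: many steps that split a molecule take off about 18 kcal/mol. Set apart as this class, 50 counted steps show a median correction of -12.9 kcal/mol, with -13.6 kcal/mol to -11.8 kcal/mol for four in five; the step told here stands under that range. With the class known, take 12.9 kcal/mol off a further step's electronic reaction energy to get the one in free energy, with a margin of 1.1 kcal/mol, that range's farthest reach from its median; what the margin covers is the correction's spread, not the error of a reaction energy. Worked on this step, the rule by the count of molecules gives -47.9 kcal/mol; computed: -47.0 kcal/mol; 0.9 kcal/mol apart, inside the count's margin of 2.0 kcal/mol. By the class's rule the estimate is -32.8 kcal/mol less 12.9 kcal/mol, or -45.7 kcal/mol: a gap of 1.3 kcal/mol to the computed -47.0 kcal/mol, outside that rule's margin of 1.1 kcal/mol; here the coarser rule comes nearer.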